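The groups on the reacting atoms can be read from the drawing: `Clc1cccc(-c2cc[n:4]cc2)c1.C[C:6](=[O:9])[O:5][OH:8]>>Clc1cccc(-c2cc[n+:4]([O-:8])cc2)c1.C[C:6]([OH:9])=[O:5]`. As drawn, from left to right, this step is an oxidation of a pyridine at nitrogen to its N-oxide by a peracid.

What sits at the nitrogen? N4 is the ring nitrogen of the six-membered pyridine ring. It is bonded to two ring carbons, each carrying a hydrogen, and it bears no hydrogen and no formal charge. The ring carbon para to N4 carries a chlorophenyl ring, with the chlorine meta to the bond that joins the two rings.

What sits at the oxygens of the peracid? In `C[C:6](=[O:9])[O:5][OH:8]`, C6 carries a methyl group, a double bond to O9 and a single bond to O5. O5 is joined to O8 by a single bond, and O8 bears H8, the one hydrogen on oxygen in this molecule.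

Which bonds change? Two bonds break: O8-O5 and O8-H8. Two bonds form: N4-O8 and H8-O9. C6-O9 drops to a single bond, and O5-C6 rises to a double bond.

What is new in the products? In `[O-:8][n+:4]1ccc(-c2cccc(Cl)c2)cc1`, N4 now bears O8, with a formal positive charge on N4 and a formal negative charge on O8. The other product, `C[C:6](=[O:5])[OH:9]`, is acetic acid: O9 now bears the former H8, and O5 is its carbonyl oxygen.

The class here is one where two molecules meet at the saddle point; the barriers stand above the separated molecules, and B3LYP-D3(BJ)/def2-SVP supplied energies, geometries and harmonic frequencies, for ideal gases at 298.15 K, 1 atm each. Three terms lead from the electronic barrier to the free energy of activation: zero-point energy, thermal enthalpy, and minus the temperature times the entropy, each as a change. This step's barrier: 12.5 kcal/mol in electronic energy, 22.4 kcal/mol in free energy; the correction is +9.9 kcal/mol. Taken alone the entropy term amounts to +10.1 kcal/mol; joining two freely moving molecules into one unit at the saddle point trades translation and rotation for vibration. Counted over 58 of the class's steps, the correction has a median of +10.2 kcal/mol; the middle four fifths reach from +9.7 kcal/mol to +12.4 kcal/mol; the step told here lies inside that range. Adding 10.2 kcal/mol to the electronic barrier of each of these steps gave the one in free energy to within 2.2 kcal/mol in at least four cases in five: the margin to keep. Checked on this step itself: 22.7 kcal/mol from the rule, 22.4 kcal/mol from the calculation, a distance of 0.3 kcal/mol, inside the margin.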